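`CO[C:2]1=[CH:8][C@@H:6](c2ccncc2)[C:1]1=O`

C1-C6, C1-C2, C8-C6 and C2-C8: those are the four bonds to follow in `CO[C:2]1=[CH:8][C@@H:6](c2ccncc2)[C:1]1=O>>CO[C:2](/[CH:8]=[CH:6]\c1ccncc1)=[C:1]=O`. The step drawn here, read from left to right, is an electrocyclic ring opening of a cyclobutenone to a vinylketene.

Left side of the arrow, for later me. The reactant is a four-membered carbon ring built from C1, C2, C8 and C6. C1 is the ring carbonyl carbon: it carries its oxygen through a double bond and is bonded to C2 and C6. C2 carries the methoxy group, attached through the oxygen, and is double-bonded to C8. C8 carries one hydrogen beyond its two ring neighbours. C6 is the one saturated ring carbon: it carries one hydrogen and the pyridine ring, attached through the carbon para to the ring nitrogen, and it is a stereocentre as drawn. Everything is neutral, with no formal charge on either side, and one molecule stands on each side of the arrow.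

Now the changes. C1-C6 breaks, and it is the only bond lost outright. C1-C2 rises to a double bond. C8-C6 rises to a double bond. C2-C8 drops to a single bond. No bond forms between atoms that start out unbonded.

The ring is open in the product, a chain running C1, C2, C8, C6. New in it is the ketene end: C1 bears only its oxygen and C2, each through a double bond, and C2 bears the methoxy group and C8. Also new is the alkene at C8-C6: C6 bears its hydrogen and the pyridine ring, and C2 and the pyridine ring stand cis across that bond as drawn.

Counted from the minimum at the reactant end of the path; in this class one molecule passes through the saddle point; all at B3LYP-D3(BJ)/def2-SVP in the gas phase, the geometries and harmonic frequencies too. The energy that vibrations keep at absolute zero, the zero-point energy, differs between starting point and saddle point: that difference is added. In electronic energy 28.5 kcal/mol, with zero-point energy 26.7 kcal/mol: this reaction's correction comes to -1.8 kcal/mol. 96 reactions of the class are counted: their median correction is -1.6 kcal/mol, and four of five run from -1.8 kcal/mol to -1.4 kcal/mol. What to try on a further reaction of the class: take off 1.6 kcal/mol, allow a margin of 0.2 kcal/mol; at least four cases in five stayed inside that. What the median correction gives here, 26.9 kcal/mol, misses the computed 26.7 kcal/mol by 0.2 kcal/mol: inside the margin.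

How often such an estimate holds was counted on some computed cases of the class; for further cases it may hold less often.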